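Which bonds have to be made and broken in `O=[C:4]1[CH:7]=[CH:8][C@@:2]1(F)c1ccoc1>>O=[C:4]=[CH:7]/[CH:8]=[C:2](/F)c1ccoc1`? The step drawn here, read from left to right, is an electrocyclic ring opening of a cyclobutenone to a vinylketene. Start on the left, with the cyclobutenone: a ring of four carbons, one of them a ketone carbon. What stands on the right? An open chain, the vinylketene. Now take the labels. You have one bond to break, C4-C2, the link between the ketone carbon and the carbon that bears the substituents. How many new links between atoms do you have to make? None: each pair of atoms bonded on the right is bonded on the left as well. What changes for those pairs is the drawn bond type. C4-C7 rises to a double bond, and C4 becomes the central carbon of the ketene. C8-C2 rises to a double bond as well. C7-C8, the double bond of the ring, drops to a single bond. What sits at the reacting atoms? C2 carries a fluorine and a furan ring, attached through a carbon that is not next to the furan oxygen. C7 and C8 carry one hydrogen each. On the left, C2 is a stereocentre as drawn. On the right, across C8-C2, the fluorine stands trans to C7 and the furan ring stands cis to it. Everything here is at B3LYP-D3(BJ)/def2-SVP in the gas phase, the geometries and harmonic frequencies too; for both reaction energies the reactant side's energy is taken off the product side's: a difference between the minima at the two ends of the path; the class is one in which one molecule becomes another. A correction of -0.6 kcal/mol leads from this step's reaction energy of -9.1 kcal/mol in electronic energy to -9.7 kcal/mol with zero-point energy. Zero-point energy is what vibrations hold even at absolute zero; no molecule is gained or lost here, so the correction reflects stiffer or softer vibrations, not more or fewer of them. Whatever the class, over 550 computed steps in which one molecule becomes another, the largest with 23 non-hydrogen atoms, the median correction is +0.3 kcal/mol, four in five from -1.0 kcal/mol to +2.1 kcal/mol; without a class to go by, the estimate is the electronic reaction energy itself, give or take 1.8 kcal/mol. Counting this class alone, 127 steps give a median correction of -0.9 kcal/mol, four in five between -1.3 kcal/mol and -0.5 kcal/mol; the step told here stands inside that range. On a further step of the class the estimate of the reaction energy with zero-point energy is its electronic reaction energy less 0.9 kcal/mol, give or take 0.4 kcal/mol, as far as that range reaches from the median; it is the correction's spread that the margin measures: how accurate the reaction energy is at this level is another matter. Worked on this step, the rule by the count of molecules keeps -9.1 kcal/mol; computed: -9.7 kcal/mol; 0.6 kcal/mol apart, inside the count's margin of 1.8 kcal/mol. The class's rule yields -9.1 kcal/mol less 0.9 kcal/mol, that is -10.0 kcal/mol, and leaves 0.3 kcal/mol to the computed -9.7 kcal/mol: inside the class's margin of 0.4 kcal/mol; here the class's rule comes nearer.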